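`N[C:6](=[CH2:2])[CH2:4][CH2:1][NH2:8]`

The bond to make is C2-H8 and the bonds to break are N8-H8 and C1-C4, in the reaction `N[C:6](=[CH2:2])[CH2:4][CH2:1][NH2:8]>>N[C:6]([CH3:2])=[CH2:4].[NH:8]=[CH2:1]`. In this step a carbon-hydrogen bond forms, a carbon-carbon bond breaks, a hydrogen-nitrogen bond breaks, a carbon-carbon single bond becomes a double bond, a carbon-nitrogen single bond becomes a double bond and a carbon-carbon double bond becomes a single bond; the steps of its class, steps that start from one molecule, taken from two public data sets and computed anew, all share this pattern of bonds between the same elements. The sorting looks at the changing bonds and at which of them share an atom, at nothing beyond in the molecule; the members hold up to 10 non-hydrogen atoms.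

What is the starting molecule? `[CH2:2]=[C:6](N)[CH2:4][CH2:1][NH2:8]` is an open chain with no ring in it. C2 is a terminal methylene carbon, joined by a double bond to C6. C6 bears an amino group and is joined by a single bond to C4. C4 and C1 are both methylene carbons, and C1 carries N8, the nitrogen of a second amino group. H8 is one of the two hydrogens on N8.

Which atoms make up the reacting set? At the saddle point the reacting atoms form a ring of six atoms: H8, C2, C6, C4, C1 and N8.

What comes out? With C1-C4 broken, the chain is parted into two molecules. One is `[CH2:4]=[C:6]([CH3:2])N`: C6-C4 rises to a double bond, C2-C6 drops to a single bond, and C2 is a methyl carbon bearing the former H8. The other is `[CH2:1]=[NH:8]`: C1-N8 rises to a double bond, and N8 bears a single hydrogen.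

The two barriers are taken from the minimum at the reactant end of the path; one level serves throughout, B3LYP-D3(BJ)/def2-SVP in the gas phase, for geometries and harmonic frequencies too; in this class one molecule passes through the saddle point. Vibrations keep half a quantum each even at absolute zero: the zero-point energy; its change on the way to the saddle point goes into the barrier. With zero-point energy the barrier of this step reads 36.6 kcal/mol, in electronic energy 40.9 kcal/mol: they differ by the correction, -4.3 kcal/mol. Among 44 steps of this class the correction runs from -5.4 kcal/mol to -3.5 kcal/mol in four cases of five, with -4.6 kcal/mol as its median; the step told here lies inside that range. The rule to carry over: electronic barrier less 4.6 kcal/mol gives the barrier with zero-point energy, within 1.1 kcal/mol for at least four in five counted steps. For this step the median correction gives 36.3 kcal/mol, the computed barrier 36.6 kcal/mol: a gap of 0.3 kcal/mol, inside the margin.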